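Start with the groups at the reacting atoms, as drawn here: `CO[CH:7]=[C:3]=O.CC(C(C)C)=[C:9]=[O:2]>>CO[C@H:7]1[C:3](=O)[O:2]/[C:9]1=C(\C)C(C)C`. As drawn, from left to right, this step is a [2+2] cycloaddition of two ketenes to a 4-alkylidene beta-lactone (the diketene type). What do you have on the left? `CO[CH:7]=[C:3]=O` is a ketene whose end carbon C7 carries a methoxy group, and C3 is its central carbon. `CC(C(C)C)=[C:9]=[O:2]` is the partner ketene: C9 is its central carbon, O2 is its oxygen, and the carbon next to C9 carries a methyl group and an isopropyl group. And on the right? `CO[C@H:7]1[C:3](=O)[O:2]/[C:9]1=C(\C)C(C)C` is one molecule, a lactone. It holds a four-membered ring. Which bonds are new there? Two bonds form: C7-C9 joins the end carbon of the methoxy ketene to the central carbon of its partner, and C3-O2 joins the central carbon of the methoxy ketene to the oxygen of its partner. And what is gone from the left side? C7-C3, drawn double in the methoxy ketene, drops to a single bond. C9-O2, drawn double in the partner, drops to a single bond as well. What does the drawing add at the reacting atoms? C7 is drawn with a defined configuration, and the double bond at C9 is drawn with a defined arrangement of the methyl and isopropyl groups. For both reaction energies the reactant side's energy is taken off the product side's: a difference between the separate, relaxed molecules of the two sides; a single level serves throughout, B3LYP-D3(BJ)/def2-SVP in the gas phase, for geometries and harmonic frequencies too; throughout this class two molecules become one. A correction of +4.2 kcal/mol leads from this step's reaction energy of -41.6 kcal/mol in electronic energy to -37.4 kcal/mol with zero-point energy. Zero-point energy is what vibrations hold even at absolute zero; two molecules end as one, so free motion has turned into further vibrations, and the product side holds more zero-point energy. Class aside, over 22,029 computed steps in which two molecules become one, none larger than 28 non-hydrogen atoms, the corrections centre on a median of +4.5 kcal/mol, with four in five between +3.4 kcal/mol and +5.6 kcal/mol; so a step of no known class is estimated by its electronic reaction energy plus 4.5 kcal/mol, with 1.1 kcal/mol as the margin. That margin comes from the classes counted, most of them cycloadditions, and holds less often outside them. Counting this class alone, 134 steps give a median correction of +4.1 kcal/mol, four in five between +3.8 kcal/mol and +4.7 kcal/mol; this step lies inside that range. For a further step of the class: add 4.1 kcal/mol to its electronic reaction energy to obtain the one with zero-point energy; margin 0.6 kcal/mol (how far that range reaches from its median); neither margin says how accurate a reaction energy is at this level: each measures the spread of the correction. Worked on this step, the rule by the count of molecules gives -37.1 kcal/mol; computed: -37.4 kcal/mol; 0.3 kcal/mol apart, inside the count's margin of 1.1 kcal/mol. The class's rule on this step: -41.6 kcal/mol plus 4.1 kcal/mol gives -37.5 kcal/mol, 0.1 kcal/mol from the computed -37.4 kcal/mol, inside the class's margin of 0.6 kcal/mol; on this step the class's rule is the closer of the two.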